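The path begins at its reactant end, before any bond has started to change. The step as drawn is `N#C[C@@H:2]1[C:3](=O)[CH:7]=[C:4]1C(=O)C(F)(F)F>>N#C/[CH:2]=[C:4](\C(=O)C(F)(F)F)[CH:7]=[C:3]=O`.

The step drawn here, read from left to right, is an electrocyclic ring opening of a cyclobutenone to a vinylketene.

What is the molecule at this end? It is a ring of four carbon atoms, C2, C3, C7 and C4, in that order around the ring, and the bond between C4 and C2 closes it. C3 is a ketone carbon, with its oxygen doubly bonded. C7 and C4 share the one carbon-carbon double bond of the ring. C2 has four single bonds.

What does each ring atom bear? C2 carries a cyano group and one hydrogen, and it is a stereocentre as drawn. C3 carries its oxygen and nothing else beyond its two ring neighbours. C7 carries one hydrogen. C4 carries a trifluoroacetyl group, whose carbonyl carbon is bonded directly to C4 and which ends in a trifluoromethyl group. So the cyano group and the trifluoroacetyl group stand on neighbouring ring atoms, and the ketone carbon C3 is the other neighbour of C2.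

What is the molecule at the other end? It is an open chain with no ring, running C2, C4, C7, C3. C2 is doubly bonded to C4, C4 is singly bonded to C7, C7 is doubly bonded to C3, and C3 is doubly bonded to its oxygen. Each group stays on its atom: the cyano group and a hydrogen on C2, the trifluoroacetyl group on C4, a hydrogen on C7. C2 now has three neighbours and is a stereocentre no longer.

Which bonds change between these two structures? C3-C2 breaks, and with it the ring opens. No new bond forms. C4-C2 rises to a double bond. C3-C7 rises to a double bond. C7-C4 drops to a single bond. All of this happens among C2, C3, C7 and C4, and every other bond keeps its drawn order.

Counted from the minimum at the reactant end of the path, the energies are electronic, at B3LYP-D3(BJ)/def2-SVP in the gas phase; how far a bond has come is measured by the share made of its change in Wiberg bond order from end to end of the path. 18.9 kcal/mol is the barrier, -7.8 kcal/mol the reaction energy. The saddle point in numbers: C3-C2 2.10 Å (bond order 0.40). There the breaking bond has come 57% of its way; in its class, 632 steps computed alike, the median is 59% and eight of ten lie between 56% and 63%: this step lies at the lower edge of that span, within a point of its end. Up to a reaction energy of -1.5 kcal/mol, their median, these steps make up the half with the lower reaction energies, with saddle points at a median of 58%; the other half at 60%: in this class the bonds have come less far at the saddle points of the steps with the lower reaction energies; this step is of the half with the lower reaction energies. Three classes, computed alike and ordered by their median reaction energies, each with that median and, behind it, the median of how far the bonds have come at its saddle points: a 1,3-dipolar cycloaddition of a nitrile ylide to an alkene, 166 steps: -61.9 kcal/mol, 23%; a 4 pi electrocyclic ring closure of a pentadienyl cation, 43 steps: -19.5 kcal/mol, 29%; this step's class, 632 steps: -1.5 kcal/mol, 59%. A next step of this step's class has 4 points to allow for around the class's median: eight of ten or more of its steps keep within that; less far the lower that next step's reaction energy. At the more reliable ωB97M-V/def2-TZVP the median reaction energy for the 1,3-dipolar cycloaddition of a nitrile ylide to an alkene would be about -70 kcal/mol in place of -61.9 kcal/mol.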